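`C=C(C)[CH:2]([OH:4])[O:6][CH:3](C)C`

Question: how far apart do the two computed barriers of this step lie on one set of geometries, and what does that say for a next step of its class? C2 bears a hydrogen, the hydroxyl oxygen O4, the ether oxygen O6 and an isopropenyl group, and C3, joined to O6, bears a hydrogen and two methyl groups, in the reaction `C=C(C)[CH:2]([OH:4])[O:6][CH:3](C)C>>C=C(C)[CH:2]=[O:6].C[CH:3](C)[OH:4]`. The steps of its class are taken from two public data sets and computed anew: those in which the same pattern of bonds between the same elements forms, breaks and changes in order. The reactant is the hemiacetal of methacrolein and isopropyl alcohol: a single open-chain molecule, neutral, with no ring as drawn and with two oxygens on C2. O6 bridges C2 and C3, while O4 is a terminal oxygen that carries its own hydrogen. The isopropenyl group places a carbon-carbon double bond next to C2, with a methyl group and a methylene end on its central carbon; that double bond stands on both sides of the reaction. The drawn reaction holds no acid, base, metal or second molecule on the left. Four bonds among the reacting atoms change. C3-O6 breaks, and O4-C2 breaks. C3-O4 forms. C2-O6 rises to a double bond. At the saddle point C2, O4, C3 and O6 form a ring of four atoms. Every hydrogen stays on the atom that bears it as drawn, the hydrogen of O4 included. One molecule becomes two: methacrolein, whose C2 now bears the aldehyde oxygen O6, and isopropyl alcohol, whose C3 now bears the hydroxyl oxygen O4. The geometries come from B3LYP-D3(BJ)/def2-SVP; the barriers, electronic energies in the gas phase, count from the minimum at the reactant end of the path. From B3LYP/def2-SVP to B3LYP-D3(BJ)/def2-SVP this step's barrier goes from 72.9 kcal/mol to 71.6 kcal/mol: by -1.3 kcal/mol. The 112 steps of its class computed alike show -0.7 kcal/mol in the median for that change, eight of ten between -1.5 kcal/mol and -0.1 kcal/mol: this step lies inside that span. The barrier at B3LYP/def2-SVP with the class's median added came within 0.8 kcal/mol of the barrier at B3LYP-D3(BJ)/def2-SVP in eight of ten or more of these steps: allow for as much on a next step of the class. For this step too the sum came within the allowance: 72.2 kcal/mol, 0.6 kcal/mol from its barrier at B3LYP-D3(BJ)/def2-SVP; with nothing added the two barriers lie 1.3 kcal/mol apart; this step is one of the 112 steps counted.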